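Where on its path does the saddle point of the step `C[C:2](=[CH2:7])[CH:1]=[O:3].C1C[CH:8]=[CH:9]1>>C[C:2]1=[CH:1][O:3][C@H:8]2CC[C@H:9]2[CH2:7]1` lie, and how does that place stand among the steps of its class?

The answer starts at the reacting atoms as drawn. In `C[C:2](=[CH2:7])[CH:1]=[O:3]`, C2 carries a methyl group and is bonded to the methylene end C7 and to the aldehyde carbon C1. C1 bears one hydrogen and is double-bonded to O3. The four atoms C7, C2, C1 and O3 make a chain, and the methyl group sits on one of its inner atoms. It stands on neither C7 nor O3, the two atoms of this molecule that take new bonds; it sits next to C7. In `C1C[CH:8]=[CH:9]1`, C8 and C9 are the two doubly bonded carbons of a four-membered ring. Each bears one hydrogen and one ring methylene group, and the two methylene groups are bonded to each other. The two alkene carbons carry the same groups, and their labels alone tell them apart.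

The step drawn here, read from left to right, is a hetero-Diels-Alder reaction of a heterodiene with an alkene.

The chain C7, C2, C1, O3 is the heterodiene: the double bonds C7-C2 and C1-O3 are joined by the single bond C2-C1. The alkene contributes C9-C8. Two bonds form between the partners: C7-C9 forms between two carbons, and O3-C8 forms between the oxygen and the other alkene carbon. As drawn, no bond breaks. Four bonds change order instead: C7-C2 drops to a single bond, C1-O3 drops to a single bond, C9-C8 drops to a single bond, and C2-C1 rises to a double bond. At the saddle point the reacting atoms form a ring of six atoms, and the arrangement is endo.

The product is `C[C:2]1=[CH:1][O:3][C@H:8]2CC[C@H:9]2[CH2:7]1`. Its six-membered ring runs through C2, C1, O3, C8, C9 and C7, and it shares the bond C9-C8 with the four-membered ring of the alkene. The methyl group stays on C2, and C1 keeps its hydrogen. O3 is now bonded to C1 and C8, and C7 is a ring methylene group bonded to C2 and C9. C8 and C9 each keep one hydrogen and are drawn with defined configuration.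

Counted from the complex of the two partners, the energies are electronic, at B3LYP-D3(BJ)/def2-SVP in the gas phase; how far a bond has come is measured by the share made of its change in Wiberg bond order from end to end of the path.

18.2 kcal/mol up to the saddle point, -33.0 kcal/mol from end to end of the path.

The saddle point has C7-C9 at 2.04 Å (bond order 0.46) and O3-C8 at 2.24 Å (bond order 0.25).

The 165 steps of its class, computed alike, have a median of 35% for how far the two forming bonds have come at the saddle point, and eight of ten lie between 28% and 42%; here it is 36% on the mean: this step lies inside that span.

Up to a reaction energy of -29.0 kcal/mol, their median, these steps make up the more downhill half, with saddle points at a median of 30%; the other half at 39%: in this class the bonds have come less far at the saddle points of the more downhill steps; this step is of the more downhill half.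

Three classes, computed alike and ordered by their median reaction energies, each with that median and, behind it, the median of how far the bonds have come at its saddle points: a 1,3-dipolar cycloaddition of a sulfine (a thiocarbonyl oxide) to an alkyne, 405 steps: -57.5 kcal/mol, 30%; this step's class, 165 steps: -29.0 kcal/mol, 35%; an azide-tetrazole ring closure, 382 steps: +0.9 kcal/mol, 36%.

Over the steps of this step's class the bond in C7-C9's place is the further along at the saddle point in 63 of every 100, the one in O3-C8's place in 0; in 37 the two are level or no call can be made; in this step C7-C9 is the further along.

In this step's class the bonds have come within 7 points of the class's median in eight of ten or more of the steps: so much to allow for on a next step of the class; less far the more downhill that next step is. At the more reliable ωB97M-V/def2-TZVP the median reaction energy for the 1,3-dipolar cycloaddition of a sulfine to an alkyne would be about -50 kcal/mol in place of -57.5 kcal/mol. At ωB97M-V/def2-TZVP the median reaction energy for the azide-tetrazole ring closure would be about -5 kcal/mol in place of +0.9 kcal/mol, so over half of the steps counted for it are downhill, not uphill.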